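What sits on the reacting atoms? In `C/[N:7]=[N+:6](\C)[N-:2]C.N#CC[CH:8]=[CH2:1]>>C[N:7]1[N:6](C)[N:2](C)[C@@H:8](CC#N)[CH2:1]1`, each of N7, N6 and N2 carries one methyl group on the left-hand side; C8 carries a cyanomethyl group and one hydrogen, and C1 is the methylene end of the alkene.

The step drawn here, read from left to right, is a 1,3-dipolar cycloaddition of an azimine to an alkene.

What is each molecule? The first is a chain of three nitrogens, N7, N6 and N2. N7 is doubly bonded to N6, which bears the formal positive charge, and N2 at the other end bears the formal negative charge. The second is a chain of four carbons, with the C1-C8 double bond at one end and the cyano group at the other; one methylene group links C8 to the cyano carbon.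

Which bonds change? Two bonds form: N7-C1 joins one end of the nitrogen chain to the methylene end of the alkene, and N2-C8 joins the other end to the carbon bearing the cyanomethyl group. N7-N6 drops to a single bond, and C1-C8 drops to a single bond.

What is the product? It is a neutral ring of five atoms in the order N7, N6, N2, C8, C1. C8 is drawn as a stereocentre, its four neighbours being hydrogen, the cyanomethyl group, N2 and C1.

No structure was relaxed in a solvent model: each such model acts on the gas-phase geometries as they are; each barrier stands above the separated molecules; the barriers told here are electronic energies, all at B3LYP-D3(BJ)/def2-SVP.

This step's barrier stands at 12.1 kcal/mol in the gas phase and at 14.7 kcal/mol in a conductor-like polarizable continuum model of toluene, a shift of +2.6 kcal/mol with the change of medium.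

Across the 203 steps counted in this class, eight of ten shifts lie from +1.0 kcal/mol to +3.5 kcal/mol, around a median of +2.3 kcal/mol; this step belongs to those counted and lies within that span.

With a further step of the class in view, the class's rule gives that step's barrier in the conductor-like model of toluene as the one in the gas phase plus 2.3 kcal/mol, plus or minus 1.3 kcal/mol (so far does the span reach from its median); the margin tells how well the one medium's barrier can stand in for the other's, nothing on the continuum model's accuracy; with 1.3 kcal/mol of margin on 2.3 kcal/mol, eight cases of ten share the sign of the shift, while its size runs from +1.0 kcal/mol to +3.5 kcal/mol.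

Taking this step as the case, 12.1 kcal/mol plus 2.3 kcal/mol is 14.4 kcal/mol; the calculation in the conductor-like model of toluene gives 14.7 kcal/mol; the gap, 0.3 kcal/mol, lies inside the margin; without the 2.3 kcal/mol of the rule the gap is 2.6 kcal/mol.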